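At the reactant end of the path, before any bond has started to change, the molecule is `COC/[CH:8]=[O+:6]/[BH3-:1]`: borane attached through its boron atom to the carbonyl oxygen of methoxyacetaldehyde. The step as drawn runs `COC/[CH:8]=[O+:6]/[BH3-:1]>>COC[CH2:8][O:6][BH2:1]`. As drawn, from left to right, this step is a hydride shift from boron to carbon in the Lewis adduct of a borane and a carbonyl compound. Start with the boron end of the molecule. B1 carries three hydrogen atoms, H1 among them, and its fourth bond goes to O6, which gives B1 a formal negative charge. O6 has two neighbours, B1 through a single bond and C8 through a double bond, and it carries the formal positive charge. Now the carbon end. C8 is the carbonyl carbon, and it has three neighbours as drawn: O6, one hydrogen atom and a methoxymethyl group. That group is attached to C8 through its methylene carbon, and its ether oxygen stands two bonds away from C8, with a methyl group at the far end. No ring is drawn on either side of the reaction. B1 and C8 share no bond, and O6 stands between them, which places H1 on one side of O6 and its new partner on the other. Reading across the arrow, one bond forms and one breaks. The H1-C8 bond forms, and the B1-H1 bond breaks. The C8-O6 bond drops to a single bond. In the product, `COC[CH2:8][O:6][BH2:1]`, C8 bears two hydrogen atoms, the former H1 and the one it already had, along with O6 and the methylene carbon, which makes four single bonds. B1 and O6 remain joined. B1 now has three neighbours, O6 and two hydrogen atoms, and B1 and O6 are both formally neutral. The product is an open chain that runs from the methyl group through the ether oxygen, the methylene carbon, C8 and O6 to B1. The methyl group, the ether oxygen and the methylene carbon carry no labels, and no bond among them stands on the list of those that change.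
At B3LYP-D3(BJ)/def2-SVP in the gas phase: electronic energies, counted from the minimum at the reactant end of the path; a bond's progress is the share made of its change in Wiberg bond order between the path's two ends. 14.2 kcal/mol up to the saddle point, -39.3 kcal/mol from end to end of the path. The saddle point in numbers: H1-C8 2.09 Å (bond order 0.06) and B1-H1 1.24 Å (bond order 0.87). The 85 steps of its class, computed alike, have a median of 10% for how far the two forming and breaking bonds have come at the saddle point, and eight of ten lie between 4% and 14%; here it is 6% on the mean: this step lies inside that span. Cut in two at their median reaction energy, -37.5 kcal/mol, these steps part so: the more downhill half has its saddle points at a median of 12%, the other half at 10%: 2 points apart, the more downhill half the further along, but step by step the tie is weak (a correlation of -0.16 between reaction energy and progress; short of -0.50): in this class the two halves do not part clearly; this step is of the more downhill half. Three classes, computed alike and ordered by their median reaction energies, each with that median and, behind it, the median of how far the bonds have come at its saddle points: this step's class, 85 steps: -37.5 kcal/mol, 10%; a 1,3-dipolar cycloaddition of a nitrone to an imine, 39 steps: -12.6 kcal/mol, 44%; a retro-Diels-Alder loss of an alkyne from a 7-oxanorbornadiene to a furan, 181 steps: +11.1 kcal/mol, 60%. On a next step of this step's class allow for 6 points to either side of the class's median: eight of ten or more of its steps lie within that.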